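`O=[C:3]=[CH:2]Br.FC(F)[CH:1]=[O:5]>>O=[C:3]1[C@H:2](Br)[C@@H:1](C(F)F)[O:5]1`

`O=[C:3]=[CH:2]Br.C1CC([CH:1]=[O:5])C1>>O=[C:3]1[C@@H:2](Br)[C@H:1](C2CCC2)[O:5]1`

Each of the two reactions drawn here, read from left to right, is a [2+2] cycloaddition of a ketene with a carbonyl compound to a beta-lactone.

The ketene partner is identical in the difluoromethyl member and the cyclobutyl member: bromoketene, `O=[C:3]=[CH:2]Br`. C2 carries the bromine and one hydrogen and is double-bonded to C3, the central ketene carbon, which has its own doubly bonded oxygen. The other partner is an aldehyde each time, with C1 as the carbonyl carbon, O5 as its oxygen, and one hydrogen on C1.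

The bond changes are shared too. C2-C1 forms and C3-O5 forms. C2-C3 drops to a single bond, C1-O5 drops to a single bond, and nothing is cut outright.

The one change is the group on C1, an atom that gains a bond, which puts the group directly on a reacting atom. In the difluoromethyl member the aldehyde is difluoroacetaldehyde, `O=CC(F)F`, and the group is a carbon bearing two fluorines and one hydrogen. In the cyclobutyl member the aldehyde is cyclobutanecarbaldehyde, `O=CC1CCC1`, and the group is a saturated four-membered carbon ring, joined through one of its ring carbons.

Each product is a beta-lactone, a four-membered ring of three carbons and one oxygen. Going round it: C3, C2, C1, O5. C3 is the lactone carbonyl carbon, C2 keeps the bromine, and C1 keeps the varied group.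

Each structure is the one optimised at B3LYP-D3(BJ)/def2-SVP, whatever the level of its energy; the two barriers have the same kind of zero: the separated molecules; all barriers here are electronic energies in the gas phase; gaps of 1.0 kcal/mol or less are left uncalled.

At B3LYP-D3(BJ)/def2-SVP the barrier is 13.2 kcal/mol for the difluoromethyl member and 12.5 kcal/mol for the cyclobutyl member; the gap, 0.7 kcal/mol, is too close to call.

For the difluoromethyl member the barrier at B3LYP-D3(BJ)/def2-TZVP is 16.0 kcal/mol, for the cyclobutyl member it is 14.9 kcal/mol: the cyclobutyl member has the lower barrier, by 1.1 kcal/mol.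

The difluoromethyl member's barrier moves by +2.8 kcal/mol from B3LYP-D3(BJ)/def2-SVP to B3LYP-D3(BJ)/def2-TZVP, the cyclobutyl member's by +2.4 kcal/mol; taken as the cyclobutyl member's barrier less the difluoromethyl member's, the gap is -0.7 kcal/mol at B3LYP-D3(BJ)/def2-SVP and -1.1 kcal/mol at B3LYP-D3(BJ)/def2-TZVP, a move of 0.4 kcal/mol.

Over 461 counted pairs, made of 357 reactions of this class, barriers move by 2.8 kcal/mol in the median, gaps by 0.4 kcal/mol, each taken without its sign; in eight of ten pairs the gap moves by 0.8 kcal/mol at most; among the 338 pairs with a called gap at B3LYP-D3(BJ)/def2-SVP the order is the same at B3LYP-D3(BJ)/def2-TZVP for 323, the other way round for none and too close to call for 15; the count takes in this pair too.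

If a further pair of this class is in question, the gap at B3LYP-D3(BJ)/def2-TZVP is estimated as the gap at B3LYP-D3(BJ)/def2-SVP, plus or minus 0.8 kcal/mol in eight cases of ten; the barriers themselves move at least twice as far: 2.8 kcal/mol in the median against 0.4 kcal/mol; none of these numbers says how accurate either level is.

For this pair the gap's move is 0.4 kcal/mol: within the 0.8 kcal/mol that covers eight cases of ten; the order of the two is too close to call at B3LYP-D3(BJ)/def2-SVP and called at B3LYP-D3(BJ)/def2-TZVP, with the cyclobutyl member the lower.

How often such an estimate holds was counted on some computed cases of the class; for further cases it may hold less often.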